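Question: in the step `C[C:3]#[C:5]C.C1COC([S:9][OH:6])O1>>C/[CH:3]=[C:5](\C)[S@:9](C1OCCO1)=[O:6]`, which bonds change, and what margin belongs on the barrier of a further step of its class?

Answer: C3-H6 and C5-S9 have to be made, and O6-H6 has to be broken. The step drawn here, read from left to right, is a syn addition of a sulfenic acid to an alkyne over five centres, giving the vinyl sulfoxide. The alkyne `C[C:3]#[C:5]C` has C3 and C5 as the two carbon atoms of its triple bond, and each of them carries one methyl group. The sulfenic acid is `C1COC([S:9][OH:6])O1`. Its ring has five atoms, three of them carbon and two of them oxygen. The ring carbon between the two oxygens bears S9, which has O6 as its other neighbour, and O6 carries H6. Across the step, H6 is detached from O6 and attached to C3, while S9 gains C5 as a new neighbour. The product is `C/[CH:3]=[C:5](\C)[S@:9](C1OCCO1)=[O:6]`. Its new carbon-carbon double bond is C3-C5, where the alkyne had a triple bond. C3 now bears the former H6 and its methyl group, and C5 bears S9 and its methyl group. As drawn, the two methyl groups are cis across C3-C5, which places H6 and S9 on the same side. S9 now bears C5, the ring carbon and O6, which is drawn doubly bonded to it, and S9 is drawn as a stereocentre.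

The class here is one where two molecules meet at the saddle point; the barriers stand above the separated molecules, and B3LYP-D3(BJ)/def2-SVP supplied energies, geometries and harmonic frequencies, for ideal gases at 298.15 K, 1 atm each. Three terms lead from the electronic barrier to the free energy of activation: zero-point energy, thermal enthalpy, and minus the temperature times the entropy, each as a change. This step's correction, +10.7 kcal/mol, is the barrier in free energy, 22.3 kcal/mol, less the electronic barrier, 11.6 kcal/mol. At the saddle point the two partners travel and tumble as one body; the free motion that is lost shows in the entropy term, +12.9 kcal/mol by itself. 338 steps of the class are counted: their median correction is +10.7 kcal/mol, and four of five run from +9.4 kcal/mol to +12.2 kcal/mol; this step's correction lies inside that range. A margin of 1.5 kcal/mol around the electronic barrier plus 10.7 kcal/mol took in at least four in five of these steps: keep it for a further step. Checked on this step itself: 22.3 kcal/mol from the rule, 22.3 kcal/mol from the calculation, a distance of 0.0 kcal/mol, inside the margin.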